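Look first at what sits on the reacting atoms in `Fc1ccccc1[C@@H:1]([CH:9]=[CH2:3])[O:5][C:2](C(F)(F)F)=[NH:6]>>Fc1ccccc1/[CH:1]=[CH:9]\[CH2:3][NH:6][C:2](C(F)(F)F)=[O:5]`. C1 carries the fluorophenyl ring and the vinyl group C9-C3, and O5 ties it to C2. C2 carries the trifluoromethyl group and a double bond to N6, which bears one hydrogen.

The step drawn here, read from left to right, is a [3,3]-sigmatropic rearrangement of an allylic imidate to an amide (the Overman type).

N6-C3 forms and O5-C1 breaks. C2-O5 rises to a double bond and N6-C2 drops to a single bond. C1-C9 rises to a double bond and C9-C3 drops to a single bond. The reacting atoms form a ring of six atoms at the transition state, and its shape is a chair.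

The forecaster reasoned that O5-C1 would have to stretch a long way before N6-C3 bonding developed. It thought that the fluorophenyl ring would help by stabilizing positive character at C1. It concluded that this help would bring the barrier down somewhat. For the overall energy, the forecaster reasoned that swapping a carbon-nitrogen double bond and a carbon-oxygen single bond for a carbon-oxygen double bond and a carbon-nitrogen single bond should pull the reaction strongly forward. It thought that conjugation of the new C1-C9 double bond with the fluorophenyl ring would lower the product further. The cis geometry of the product alkene should cost some energy against this. The forecaster concluded that the reaction would run clearly downhill.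

For the numbers, unless something else is named, barriers are counted from the reactant at its lowest located minimum and given in electronic energy, in the gas phase, at ωB97M-V/def2-TZVP//B3LYP-D3(BJ)/def2-SVP. The calculation gives a barrier of 38.3 kcal/mol in electronic energy above the reactant at its lowest located minimum at ωB97M-V/def2-TZVP//B3LYP-D3(BJ)/def2-SVP in the gas phase. The blind forecast of 27.0 kcal/mol for the barrier in electronic energy above the reactant at its lowest located minimum at ωB97M-V/def2-TZVP//B3LYP-D3(BJ)/def2-SVP in the gas phase lies 11.3 kcal/mol under the calculated value.

That figure changes with the kind of energy quoted. Adding zero-point energy, the climb comes out as a barrier of 37.1 kcal/mol in electronic energy with zero-point energy above the reactant at its lowest located minimum at ωB97M-V/def2-TZVP//B3LYP-D3(BJ)/def2-SVP in the gas phase. Enthalpy brings a barrier of 36.7 kcal/mol in enthalpy above the reactant at its lowest located minimum at ωB97M-V/def2-TZVP//B3LYP-D3(BJ)/def2-SVP in the gas phase. Free energy brings a barrier of 38.6 kcal/mol in free energy (harmonic, 1 atm) above the reactant at its lowest located minimum at ωB97M-V/def2-TZVP//B3LYP-D3(BJ)/def2-SVP in the gas phase. With the low modes treated after Grimme, the figure is a barrier of 38.0 kcal/mol in free energy (low modes after Grimme, 1 atm) above the reactant at its lowest located minimum at ωB97M-V/def2-TZVP//B3LYP-D3(BJ)/def2-SVP in the gas phase.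

The standard state of a dissolved species' free energy is the fixed concentration at which that species is counted. On that footing the harmonic treatment gives a barrier of 38.6 kcal/mol in free energy (harmonic, 1 M) above the reactant at its lowest located minimum at ωB97M-V/def2-TZVP//B3LYP-D3(BJ)/def2-SVP in the gas phase. The Grimme treatment has a barrier of 38.0 kcal/mol in free energy (low modes after Grimme, 1 M) above the reactant at its lowest located minimum at ωB97M-V/def2-TZVP//B3LYP-D3(BJ)/def2-SVP in the gas phase.

The count can also start from the minimum at the reactant end of the path, a starting point of its own. From there the saddle point stands at a barrier of 37.8 kcal/mol in electronic energy above the minimum at the reactant end of the path at ωB97M-V/def2-TZVP//B3LYP-D3(BJ)/def2-SVP in the gas phase.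

Now to where the step leads. The path ends with a reaction energy that comes to -18.8 kcal/mol in electronic energy between the minima at the two ends of the path at ωB97M-V/def2-TZVP//B3LYP-D3(BJ)/def2-SVP in the gas phase. The geometry method has a reaction energy that comes to -23.7 kcal/mol in electronic energy between the minima at the two ends of the path at B3LYP-D3(BJ)/def2-SVP in the gas phase. The step also has a reaction energy that comes to -18.3 kcal/mol in electronic energy between the reactant and the product, each at its lowest located minimum at ωB97M-V/def2-TZVP//B3LYP-D3(BJ)/def2-SVP in the gas phase. The blind forecast of -17.0 kcal/mol for the reaction energy in electronic energy between the reactant and the product, each at its lowest located minimum at ωB97M-V/def2-TZVP//B3LYP-D3(BJ)/def2-SVP in the gas phase lies 1.3 kcal/mol over the calculated value and counts as a hit.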